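What happens to the bonds in `C[C:2](C)([CH2:3]C1CCCC1)[N+:1](=[O:6])[O-:9]>>C[C:2](C)=[CH:3]C1CCCC1.[N:1](=[O:6])[OH:9]`, and what barrier does this step have?

H3-O9 has to form, and H3-C3 and C2-N1 have to break. As drawn, from left to right, this step is a five-centre loss of nitrous acid from a nitroalkane. The reactant `C[C:2](C)([CH2:3]C1CCCC1)[N+:1](=[O:6])[O-:9]` is one neutral molecule. C2 bears two methyl groups, the nitro group through N1, and C3. C3 is a methylene carbon: it carries H3, a second hydrogen and a cyclopentyl ring. In the nitro group N1 has the positive formal charge, O6 is drawn with a double bond to N1, and O9 is drawn with a single bond to N1 and the negative formal charge. H3 passes from C3 to O9, an oxygen of the group on the neighbouring carbon. Two molecules come out. In the alkene `C[C:2](C)=[CH:3]C1CCCC1`, C3-C2 rises to a double bond, C2 bears its two methyl groups and C3 bears one hydrogen and the ring. In `[O:6]=[N:1][OH:9]`, O9 bears the former H3, and N1 has no formal charge.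

Geometries from B3LYP-D3(BJ)/def2-SVP; on them electronic energies in the gas phase, barriers from the reactant at its lowest located minimum. From B3LYP-D3(BJ)/def2-SVP to ωB97M-V/def2-TZVP this step's barrier goes from 42.8 kcal/mol to 45.6 kcal/mol: by +2.8 kcal/mol. Among the 94 steps of its class computed alike the median move is +3.1 kcal/mol; between +2.5 kcal/mol and +4.5 kcal/mol lie eight of ten: this step lies inside that span. For a next step computed alike expect the barrier at ωB97M-V/def2-TZVP within 1.4 kcal/mol of its barrier at B3LYP-D3(BJ)/def2-SVP plus the class's median: it held in eight of ten or more of these steps. Left as it stands, this step's 42.8 kcal/mol at B3LYP-D3(BJ)/def2-SVP lies 2.8 kcal/mol from its barrier at ωB97M-V/def2-TZVP; counting the median in, the sum is 45.9 kcal/mol, the distance 0.3 kcal/mol: within the allowance. This step does not belong to the 94 steps counted.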